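I start with the reactant as drawn, `C[CH2:7][NH:2]/[C:9](O)=[O+:6]\[CH2-:4]`. C9 is the hub. It carries a hydroxyl group, the nitrogen N2 and the oxygen O6. O6 bears a formal positive charge and is drawn with a double bond to C9. On its other side sits C4, a methylene carbon with a formal negative charge. N2 holds one hydrogen and the ethyl group, attached through C7.

Now the product, `[H]/[N:2]=[C:9](\O)[O:6][CH2:4][CH2:7]C`. The formal charges are gone. C4 is bonded to C7, so the ethyl group has become part of a propyl chain on O6. N2 keeps its hydrogen and nothing else but C9.

I write down the bond changes. C4-C7 forms. C7-N2 breaks. C9-N2 rises to a double bond. C9-O6 drops to a single bond. The ethyl group moves from nitrogen to the methylene carbon in the same step, and C7 is the carbon that changes partners.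

I commit to that reading and go on to energies. How high is the saddle point for this migration? How much does the answer depend on the level that is asked? And what does removing both formal charges return?

I need a convention for that: barriers are counted from the minimum at the reactant end of the path; unless something else is named they are given in electronic energy, in the gas phase, at B3LYP-D3(BJ)/def2-SVP. The saddle point and the minima on both sides were optimised there, and every other level is a single point on those structures.

At the geometry's own level I get a barrier in electronic energy above the minimum at the reactant end of the path at B3LYP-D3(BJ)/def2-SVP in the gas phase that comes to 31.1 kcal/mol. For the step as a whole the calculation gives a reaction energy in electronic energy between the minima at the two ends of the path at B3LYP-D3(BJ)/def2-SVP in the gas phase that comes to -69.0 kcal/mol.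

I take away the dispersion term and keep the basis set. That yields a barrier in electronic energy above the minimum at the reactant end of the path at B3LYP/def2-SVP//B3LYP-D3(BJ)/def2-SVP in the gas phase that comes to 32.6 kcal/mol. As a shift, going from B3LYP-D3(BJ)/def2-SVP to B3LYP/def2-SVP//B3LYP-D3(BJ)/def2-SVP, in electronic energy in the gas phase, raises the barrier, counted from the minimum at the reactant end of the path, by 1.5 kcal/mol. The end points stand at a reaction energy in electronic energy between the minima at the two ends of the path at B3LYP/def2-SVP//B3LYP-D3(BJ)/def2-SVP in the gas phase that comes to -69.0 kcal/mol.

Now the next level by name. Here I find a barrier in electronic energy above the minimum at the reactant end of the path at M06-2X/def2-TZVP//B3LYP-D3(BJ)/def2-SVP in the gas phase that comes to 33.8 kcal/mol. Against the starting level, going from B3LYP-D3(BJ)/def2-SVP to M06-2X/def2-TZVP//B3LYP-D3(BJ)/def2-SVP, in electronic energy in the gas phase, raises the barrier, counted from the minimum at the reactant end of the path, by 2.7 kcal/mol. The step itself comes with a reaction energy in electronic energy between the minima at the two ends of the path at M06-2X/def2-TZVP//B3LYP-D3(BJ)/def2-SVP in the gas phase that comes to -73.0 kcal/mol.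

One level is left. For the two ends of the path it has a reaction energy in electronic energy between the minima at the two ends of the path at ωB97M-V/def2-TZVP//B3LYP-D3(BJ)/def2-SVP in the gas phase that comes to -71.1 kcal/mol. For the migration it has a barrier in electronic energy above the minimum at the reactant end of the path at ωB97M-V/def2-TZVP//B3LYP-D3(BJ)/def2-SVP in the gas phase that comes to 35.8 kcal/mol. Set beside the geometry's own level, going from B3LYP-D3(BJ)/def2-SVP to ωB97M-V/def2-TZVP//B3LYP-D3(BJ)/def2-SVP, in electronic energy in the gas phase, raises the barrier, counted from the minimum at the reactant end of the path, by 4.7 kcal/mol.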